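The bonds to be made and broken stand in `c1ccc(O[C@@H:4]2[CH2:5][C:6](c3ccccc3)=[N:9]2)cc1>>c1ccc(O/[CH:4]=[N:9]/[C:6](c2ccccc2)=[CH2:5])cc1`. C5-C4 breaks. C5-C6 rises to a double bond. N9-C4 rises to a double bond. C6-N9 drops to a single bond. No pair of atoms that was apart becomes bonded.

What is the starting structure? Beside its two benzene rings, the reactant holds a ring of four atoms, read round from C4 to C5, on to C6, on to N9 and back to C4. C4 carries a hydrogen and, through oxygen, the phenoxy group. C5 is a methylene carbon. C6 carries the phenyl group and is joined to N9 by the one double bond of the ring.

Which ring bond goes? C5-C4 is the ring bond between the methylene carbon and the carbon that bears the phenoxy group. With it gone, the ring is open, and its four atoms form a chain with C5 and C4 at the two ends.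

What is the product, then? The chain reads C5, C6, N9, C4, with a double bond at each end and a single bond in the middle. C5 is a terminal methylene carbon with its two hydrogens. C4 keeps its hydrogen and its phenoxy group, and as drawn the oxygen and C6 stand trans across N9-C4.

What stays untouched? No hydrogen moves, the phenyl group stays on C6, and the phenoxy group stays on C4. Reactant and product are isomers: one molecule opens to one molecule, with no partner. C4 is a stereocentre in the reactant as drawn, and that centre is gone in the product.

How high is the barrier to this opening?

Each number in a solvent rests on single points at the gas-phase geometries, in electronic energy at B3LYP-D3(BJ)/def2-SVP, and is set against the gas phase; the barrier is counted from the minimum at the reactant end of the path; up to 0.5 kcal/mol counts as about the same.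

In the calculation, the ring opening has a barrier of 23.8 kcal/mol in the gas phase.

For acetonitrile, the conductor-like model raises the barrier by 1.4 kcal/mol; SMD raises it by 2.0 kcal/mol.

For toluene, the conductor-like model raises the barrier by 0.7 kcal/mol; SMD raises it by 1.2 kcal/mol.

Of the two solvents in the conductor-like model, acetonitrile gives the higher barrier, by 0.7 kcal/mol.

Charges are IAO charges.

The labelled atoms are the carbon C4 bearing the phenoxy group, the methylene carbon C5, the carbon C6 bearing the phenyl group and the nitrogen N9; at them C5-C4 breaks, C5-C6 rises to a double bond, N9-C4 rises to a double bond, and C6-N9 drops to a single bond.

At the transition state the labelled atoms bear about as much charge, signs aside, as at the reactant end of the path. Of every 100 steps computed alike whose labelled atoms bear about as much charge, signs aside, at the transition state, acetonitrile in the conductor-like model lowers the barrier in 46, leaves it about the same in 36 and raises it in 18: this step is one of the 18 with the higher barrier; in SMD acetonitrile raises this step's barrier.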